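`O=[S:7]1(=O)[CH2:6][CH:3]=[CH:9][C:10](c2ccoc2)=[CH:1][CH2:2]1`

C6-S7 and C2-S7 are the bonds that have to break in `O=[S:7]1(=O)[CH2:6][CH:3]=[CH:9][C:10](c2ccoc2)=[CH:1][CH2:2]1>>O=[S:7]=O.c1cc(/[C:10](=[CH:9]/[CH:3]=[CH2:6])[CH:1]=[CH2:2])co1`.

As drawn, from left to right, this step is a cheletropic loss of sulfur dioxide from a 2,7-dihydrothiepine 1,1-dioxide to a hexa-1,3,5-triene whose middle double bond is cis along the chain.

What is the molecule on the left? It is a seven-membered ring of one sulfur atom and six carbon atoms, and the sulfur carries two oxygen atoms, each drawn with a double bond. The ring also holds two carbon-carbon double bonds, joined to each other by a single bond.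

What stands at the reacting atoms? C6 and C2 are methylene carbons, each bonded to S7. C3, C9 and C1 each carry one hydrogen. C10 carries no hydrogen; its substituent is a furan ring, bonded through the ring carbon one atom removed from the ring oxygen.

What stands on the right? There are two separate molecules. One is `O=[S:7]=O`, in which S7 keeps its two oxygen atoms and has no bond to carbon. The other is `[CH2:6]=[CH:3]/[CH:9]=[C:10](\[CH:1]=[CH2:2])c1ccoc1`, an open chain of six carbons with methylene ends at C6 and C2.

Which bonds are new on the right? No pair of atoms is newly joined. C6-C3, C9-C10 and C1-C2 each rise to a double bond. C3-C9 and C10-C1 each drop to a single bond.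

A reaction energy is the difference between the separate, relaxed molecules of the two sides; electronic energies in the gas phase are used throughout; the geometries come from B3LYP-D3(BJ)/def2-SVP and stay the same at both levels.

From B3LYP-D3(BJ)/def2-SVP to B3LYP-D3(BJ)/def2-TZVP this step's reaction energy goes from 14.2 kcal/mol to 17.7 kcal/mol: a shift of +3.5 kcal/mol.

In this class, with 137 steps counted, the shift has a median of +3.2 kcal/mol, eight of ten from +1.7 kcal/mol to +3.9 kcal/mol; this step is among those counted and lies inside that span.

For a further step of this class, its reaction energy at B3LYP-D3(BJ)/def2-SVP plus 3.2 kcal/mol stands for the one at B3LYP-D3(BJ)/def2-TZVP, give or take 1.5 kcal/mol (how far the span above reaches from its median); that margin is on the change of level alone.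

Worked on this step, 14.2 kcal/mol plus 3.2 kcal/mol makes 17.4 kcal/mol, against 17.7 kcal/mol at B3LYP-D3(BJ)/def2-TZVP; the difference, 0.3 kcal/mol, is inside the margin.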